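`C[N-:1][N+:7]#[C:3]c1ccc([N+](=O)[O-])cc1.CS[C:6]#[CH:9]`

How does this ring come together, and how high is the barrier on the way?

Start with the bonds. Two have to be made, C3-C9 and N1-C6, in this step: `C[N-:1][N+:7]#[C:3]c1ccc([N+](=O)[O-])cc1.CS[C:6]#[CH:9]>>CS[c:6]1[n:1](C)[n:7][c:3](-c2ccc([N+](=O)[O-])cc2)[cH:9]1`. The step drawn here, read from left to right, is a 1,3-dipolar cycloaddition of a nitrile imine to an alkyne.

Now read the labels on the left side with me. In the nitrile imine, N1 carries a methyl group and a formal negative charge, N7 carries a formal positive charge, and C3 carries the nitrophenyl ring, with a triple bond joining N7 to C3. In the alkyne, a triple bond joins C6 and C9; C6 carries the methylthio group and C9 carries a hydrogen. So the chain N1, N7, C3 has two ends, the alkyne has two ends, and each end finds a partner: C3 goes to C9, and N1 goes to C6.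

On the right side, N1, N7, C3, C9 and C6 make up a ring of five atoms, with the methyl group still on N1, the methylthio group still on C6 and the nitrophenyl ring still on C3. As for bonds to be broken: every link drawn on the left is still there on the right, so no pair of atoms comes apart. C3-N7 and C9-C6 are drawn as triple bonds on the left and as ring bonds on the right.

To follow this along the path, we need a common measure. The level is B3LYP-D3(BJ)/def2-SVP in the gas phase and the energies are given in electronic energy, unless something else is named; a barrier is counted from the complex of the two partners. By bond order is meant the Wiberg bond order in the IAO basis, by charge the IAO charge.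

Where does the transition state lie? The transition state comes at 19% of the stretch of the path in which the bonds change. Look at C3-C9 and N1-C6 at that spot: 19% into the stretch of the path in which the bonds change, the electronic energy at B3LYP-D3(BJ)/def2-SVP in the gas phase stands at 7.5 kcal/mol above the complex of the two partners; C3-C9 is 2.29 Å long (bond order 0.23), N1-C6 is 2.56 Å long (0.14).

How far have the forming bonds come by then? The two forming bonds have made 14% of their change in bond order at the transition state, on average: by that measure (under 40% early, over 60% late) it is early; where it lies on the way, in per cent of the stretch, is another measure.

In the calculation, the transition state carries a barrier of 7.5 kcal/mol in electronic energy above the complex of the two partners at B3LYP-D3(BJ)/def2-SVP in the gas phase. Beside it stands a barrier of 9.6 kcal/mol in electronic energy above the complex of the two partners at ωB97M-V/def2-TZVP//B3LYP-D3(BJ)/def2-SVP in the gas phase.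

The path runs in one stage.

Do the two new bonds change together or one after the other? Along the path C3-C9 changes before N1-C6. C3-C9 is half changed at 41% of the stretch of the path in which the bonds change, and N1-C6 is half changed at 60% of that stretch.

Now return to C3-C9 and N1-C6. 97% into the stretch of the path in which the bonds change, the electronic energy at B3LYP-D3(BJ)/def2-SVP in the gas phase stands at 80.4 kcal/mol below the complex of the two partners; C3-C9 is 1.46 Å long (bond order 1.22), N1-C6 is 1.48 Å long (1.13).

At 97% of that stretch the path is not yet at its end: the energy there lies 27.3 kcal/mol above the minimum at the product end of the path. For the step as a whole, the calculation finds a reaction energy in electronic energy between the minima at the two ends of the path at B3LYP-D3(BJ)/def2-SVP in the gas phase that comes to -107.7 kcal/mol.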